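Bonds to make and break in `O=[c:6]1[o:7][n:2][c:1]([CH2:9]c2ccc(-c3ccco3)cc2)[o:3]1>>O=[C:6]=[O:7].c1coc(-c2ccc([CH2:9][N:2]=[C:1]=[O:3])cc2)c1`: C9-N2 forms, while C9-C1, N2-O7 and C6-O3 break. The step drawn here, read from left to right, is a loss of carbon dioxide from a dioxazolone to an isocyanate (the Lossen type).

Start with the one reactant, `O=[c:6]1[o:7][n:2][c:1]([CH2:9]c2ccc(-c3ccco3)cc2)[o:3]1`. Its five-membered ring reads C6, O7, N2, C1, O3 and back to C6. C6 is the ring's carbonyl carbon: it has an unlabelled oxygen double-bonded to it outside the ring, and the ring oxygens O7 and O3 on its two sides. N2 is bonded to O7 and double-bonded to C1, and it carries no hydrogen and no substituent. C1 has O3 in the ring and, outside the ring, the methylene carbon C9.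

C9 has two hydrogens and links C1 to a benzene ring. Para to C9, that benzene ring carries a furan ring, attached through the furan carbon next to the furan oxygen. Nothing in these two rings is labelled, and none of their bonds changes.

Two molecules come out of the one. C6, O7 and the unlabelled oxygen make up carbon dioxide, `O=[C:6]=[O:7]`, where O7-C6 rises to a double bond. The other product is `[O:3]=[C:1]=[N:2][CH2:9]c1ccc(-c2ccco2)cc1`. In it, C9 is bonded to N2 in place of C1, and C1 has two double bonds, one to N2 and one to O3. C9 keeps its two hydrogens and its benzene ring.

On geometries from B3LYP-D3(BJ)/def2-SVP throughout: electronic energies in the gas phase, with barriers from the reactant at its lowest located minimum. Between B3LYP-D3(BJ)/def2-SVP and ωB97M-V/def2-TZVP this step's barrier moves by +4.9 kcal/mol: from 37.0 kcal/mol to 41.9 kcal/mol. The class's own record, 132 steps computed alike: a median move of +3.4 kcal/mol, eight of ten from +2.7 kcal/mol to +4.7 kcal/mol: this step lies over the upper end of that span. Add the class's median to a barrier at B3LYP-D3(BJ)/def2-SVP: in eight of ten or more of these steps the sum lay within 1.3 kcal/mol of the barrier at ωB97M-V/def2-TZVP; on a next step of the class allow for as much. For this step the sum did not come within the allowance: 40.4 kcal/mol, 1.5 kcal/mol from its barrier at ωB97M-V/def2-TZVP.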